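To make and break in `[CH3:9][OH:7].CC(C)(C)OC[C:5](C)=[O:4]>>[CH2:9]=[O:7].CC(C)(C)OC[C@H:5](C)[OH:4]`: H9-C5 and H7-O4 form, H9-C9 and O7-H7 break. As drawn, from left to right, this step is an uncatalysed transfer of two hydrogens from an alcohol to a carbonyl group.

Left side, `[CH3:9][OH:7]`: that's methanol. C9 carries O7, H9 and two unnamed hydrogens, and O7 carries H7. Also on the left side, `C[C:5](=[O:4])COC(C)(C)C`: a methyl ketone with an ether on its other flank. The carbonyl carbon C5 is double-bonded to O4 and also carries a methyl group and a methylene group. That methylene is joined to an oxygen bearing a tert-butyl group. Neither molecule has a ring, and both are drawn neutral.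

Keep track of the two hydrogens separately. H9 goes from carbon to carbon, C9 to C5. H7 goes from oxygen to oxygen, O7 to O4. So the two hydrogens leave neighbouring atoms of methanol and arrive on neighbouring atoms of the ketone, with H9 on the carbon end of the carbonyl group and H7 on the oxygen end. The two unnamed hydrogens on C9, the methyl group on C5, the methylene group and the tert-butyl ether stay as drawn.

The new molecules are formaldehyde, `[CH2:9]=[O:7]`, and a secondary alcohol, `C[C@H:5]([OH:4])COC(C)(C)C`. C9-O7 rises to a double bond and C5-O4 drops to a single bond. C5 now bears the former H9 and is a stereocentre with four different groups, drawn with one configuration, and O4 now bears the former H7 as a hydroxyl group.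

Electronic energies in the gas phase, barriers from the separated molecules; both levels on geometries from B3LYP-D3(BJ)/def2-SVP. This step's barrier reads 29.7 kcal/mol at M06-2X/def2-TZVP and 31.0 kcal/mol at ωB97M-V/def2-TZVP, a move by +1.3 kcal/mol. Its class, 92 steps computed alike, has a median of +1.3 kcal/mol for that change, with eight of ten from +0.9 kcal/mol to +1.6 kcal/mol: this step lies inside that span. Add the class's median to a barrier at M06-2X/def2-TZVP: in eight of ten or more of these steps the sum lay within 0.4 kcal/mol of the barrier at ωB97M-V/def2-TZVP; on a next step of the class allow for as much. On this step itself 29.7 kcal/mol with the median added gives 31.0 kcal/mol, 0.0 kcal/mol from the 31.0 kcal/mol at ωB97M-V/def2-TZVP: within that allowance; with nothing added the two barriers lie 1.3 kcal/mol apart; this step is itself among the 92 steps counted.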